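In `Fc1cccc([C:9]2=[C:6](Cl)[C@@H:7]3CC[C@H:1]2[C:4]3=[O:2])c1>>[O+:2]#[C-:4].Fc1cccc([C:9]2=[CH:1]CC[CH:7]=[C:6]2Cl)c1` two bonds have to break, C7-C4 and C1-C4. The step drawn here, read from left to right, is a cheletropic loss of carbon monoxide from a cyclic ketone to a diene. C4 bears O2 and joins C1 to C7 as a one-atom bridge. The carbon ring left behind has six members, and the chlorine and the fluorophenyl group stand on the two carbons of its drawn double bond. C4 and O2 leave as carbon monoxide. In the diene, C7-C6 rises to a double bond, C9-C1 rises to a double bond and C6-C9 drops to a single bond, while in the carbon monoxide C4-O2 rises to a triple bond.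

One saddle point connects these structures, and its barrier can be quoted as several numbers. How high is that saddle point above the reactant? Which number stands for it in each kind of energy, and what does each level of theory give on the same structures?

Energies are given in electronic energy at ωB97M-V/def2-TZVP//B3LYP-D3(BJ)/def2-SVP in the gas phase and a barrier is counted from the reactant at its lowest located minimum, unless something else is named. The climb to the saddle point comes out as a 38.5 kcal/mol barrier at ωB97M-V/def2-TZVP//B3LYP-D3(BJ)/def2-SVP in the gas phase, in electronic energy, above the reactant at its lowest located minimum. Zero-point energy enters next, and the climb becomes a 35.7 kcal/mol barrier at ωB97M-V/def2-TZVP//B3LYP-D3(BJ)/def2-SVP in the gas phase, in electronic energy with zero-point energy, above the reactant at its lowest located minimum. Enthalpy takes its place with a 36.2 kcal/mol barrier at ωB97M-V/def2-TZVP//B3LYP-D3(BJ)/def2-SVP in the gas phase, in enthalpy, above the reactant at its lowest located minimum. Free energy, in the harmonic treatment, stands at a 34.9 kcal/mol barrier at ωB97M-V/def2-TZVP//B3LYP-D3(BJ)/def2-SVP in the gas phase, in free energy (harmonic, 1 atm), above the reactant at its lowest located minimum. The treatment of low modes after Grimme gives a 35.2 kcal/mol barrier at ωB97M-V/def2-TZVP//B3LYP-D3(BJ)/def2-SVP in the gas phase, in free energy (low modes after Grimme, 1 atm), above the reactant at its lowest located minimum. The standard state names the reference pressure or concentration to which the free energy of each species is referred, and for a dissolved species that reference is a fixed concentration. Under the molar standard state the harmonic free energy is a 34.9 kcal/mol barrier at ωB97M-V/def2-TZVP//B3LYP-D3(BJ)/def2-SVP in the gas phase, in free energy (harmonic, 1 M), above the reactant at its lowest located minimum. The low-mode free energy there is a 35.2 kcal/mol barrier at ωB97M-V/def2-TZVP//B3LYP-D3(BJ)/def2-SVP in the gas phase, in free energy (low modes after Grimme, 1 M), above the reactant at its lowest located minimum.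

The same structures can also be carried through other levels of theory. One set of structures, the saddle point and the minima on both sides as optimised at B3LYP-D3(BJ)/def2-SVP, gives a barrier in electronic energy above the reactant at its lowest located minimum in the gas phase of 36.5 kcal/mol at B3LYP-D3(BJ)/def2-SVP, 34.8 kcal/mol at B3LYP-D3(BJ)/6-31G(d), 36.3 kcal/mol at M06-2X/def2-TZVP, 43.3 kcal/mol at PBE0-D3(BJ)/def2-SVP and 38.5 kcal/mol at ωB97M-V/def2-TZVP. The first of three comparisons keeps the functional and exchanges the basis set: going from B3LYP-D3(BJ)/def2-SVP to B3LYP-D3(BJ)/6-31G(d)//B3LYP-D3(BJ)/def2-SVP, in electronic energy in the gas phase, lowers the barrier, counted from the reactant at its lowest located minimum, by 1.7 kcal/mol. The second exchanges both: going from B3LYP-D3(BJ)/def2-SVP to M06-2X/def2-TZVP//B3LYP-D3(BJ)/def2-SVP, in electronic energy in the gas phase, moves the barrier, counted from the reactant at its lowest located minimum, by 0.2 kcal/mol: the two values count as about the same. The third keeps the basis set and exchanges the functional: going from B3LYP-D3(BJ)/def2-SVP to PBE0-D3(BJ)/def2-SVP//B3LYP-D3(BJ)/def2-SVP, in electronic energy in the gas phase, raises the barrier, counted from the reactant at its lowest located minimum, by 6.8 kcal/mol.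

The step has a reaction energy of 10.9 kcal/mol at B3LYP-D3(BJ)/def2-SVP in the gas phase, in electronic energy, between the minima at the two ends of the path. It shows a reaction energy of 7.7 kcal/mol at ωB97M-V/def2-TZVP//B3LYP-D3(BJ)/def2-SVP in the gas phase, in electronic energy, between the minima at the two ends of the path.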